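`[CH2:3]=[CH:4][CH:5]=[CH2:9].CC(=O)/[CH:8]=[CH:1]/C(F)(F)F`

As drawn, the acetyl group sits on C8 and the trifluoromethyl group on C1, the two carbons of the double bond in `CC(=O)/C=C/C(F)(F)F`. Each of these two carbons also bears one hydrogen. The other molecule, `[CH2:3]=[CH:4][CH:5]=[CH2:9]`, is a diene with no substituent at all: its ends, C3 and C9, are methylene groups, and its inner carbons, C4 and C5, each bear one hydrogen. The labelled change is `[CH2:3]=[CH:4][CH:5]=[CH2:9].CC(=O)/[CH:8]=[CH:1]/C(F)(F)F>>CC(=O)[C@H:8]1[CH2:3][CH:4]=[CH:5][CH2:9][C@@H:1]1C(F)(F)F`. Two bonds form, C3-C8 and C9-C1, and a ring of six carbons closes, running through C3, C4, C5, C9, C1 and C8. C4-C5 rises to a double bond, while C3-C4, C5-C9 and C8-C1 each drop to a single bond. The product, `CC(=O)[C@H:8]1[CH2:3][CH:4]=[CH:5][CH2:9][C@@H:1]1C(F)(F)F`, carries the acetyl group and the trifluoromethyl group on neighbouring ring carbons and has its one ring double bond between C4 and C5.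

Both paths start from these two molecules, make the same two bonds and lead to this same drawn product. They differ by name: one transition state is exo and the other endo. In each, the reacting atoms form a ring of six atoms and the diene is s-cis.

The forecaster reasoned that the endo path would allow a favourable orbital contact between the carbonyl of the acetyl group and C4 and C5. The forecaster reasoned that a trifluoromethyl group would offer no such contact. The forecaster argued that the exo path would lose the carbonyl contact and would force the trifluoromethyl group toward the diene. The forecaster thought that the unsubstituted diene would put little penalty on an endo acetyl group. The forecaster expected that the endo path would have the lower barrier.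

The level is ωB97M-V/def2-TZVP//B3LYP-D3(BJ)/def2-SVP in the gas phase and the energies are given in electronic energy, unless something else is named; a barrier is counted from the separated molecules. The blind forecast that the endo path would have the lower barrier does not hold: the barrier in electronic energy above the separated molecules at ωB97M-V/def2-TZVP//B3LYP-D3(BJ)/def2-SVP in the gas phase on the endo path, 13.4 kcal/mol, and that on the exo path, 13.6 kcal/mol, are about the same.

The next question is what the two saddle points look like. Bond orders are Wiberg bond orders in the IAO basis, at B3LYP-D3(BJ)/def2-SVP. As to the place of the saddle points along the reaction, the transition state is early in both paths. The two forming bonds can now be read for each path in turn. On the exo path, C9-C1 at the exo transition state, 2.12 Å, is shorter than C3-C8, 2.48 Å. On the endo path, C9-C1 at the endo transition state, 2.15 Å, is shorter than C3-C8, 2.45 Å. Placed next to each other, the two paths are about the same in the C3-C8 distance, the C9-C1 distance, the share of its change in bond order that C3-C8 has made and the share of its change in bond order that C9-C1 has made, all at the transition state.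

Now back to the barriers of the fork. In the calculation, the barrier in electronic energy above the separated molecules at ωB97M-V/def2-TZVP//B3LYP-D3(BJ)/def2-SVP in the gas phase of the exo path and that of the endo path lie 0.2 kcal/mol apart, which counts as about the same. The endo path and the exo path lie too close to name a winner.

The end point of both paths is the ring drawn above, and for that change the reaction energy in electronic energy between the separate, relaxed molecules of the two sides at ωB97M-V/def2-TZVP//B3LYP-D3(BJ)/def2-SVP in the gas phase on the endo path, -49.8 kcal/mol, and that on the exo path, -49.8 kcal/mol, are about the same. A second reading of the barriers comes from the method of the geometries themselves, where the barrier in electronic energy above the separated molecules at B3LYP-D3(BJ)/def2-SVP in the gas phase on the endo path, 6.4 kcal/mol, and that on the exo path, 6.6 kcal/mol, are about the same.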